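The bonds that have to be made in `[CH:4]#[N+:5][CH2-:7].O=C(c1ccco1)[CH:9]=[CH2:3]>>O=C(c1ccco1)[C@H:9]1[CH2:7][N:5]=[CH:4][CH2:3]1` are C4-C3 and C7-C9, and C3-C9 drops to a single bond; as drawn, no bond breaks. Take the partners atom by atom. The nitrile ylide `[CH:4]#[N+:5][CH2-:7]` is a chain of three atoms: C4 carries one hydrogen and is joined to N5 by a triple bond, N5 bears the formal positive charge, and C7 is a methylene carbon with the formal negative charge. The ends of this chain are C4 and C7, with N5 between them. The other partner, `[CH2:3]=[CH:9]C(=O)c1ccco1`, is a vinyl ketone: C3 is the terminal methylene carbon of the alkene, C9 is the alkene carbon attached to the carbonyl carbon, and the carbonyl carbon also bears a furan ring, through the ring carbon next to oxygen.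

Now set the ends of the chain on the ends of the alkene, as the labels direct. C4 joins C3 and C7 joins C9, so a ring closes. Each new bond links an atom of the ylide to an atom of the alkene. Counting round the product `O=C(c1ccco1)[C@@H:9]1[CH2:3][CH:4]=[N:5][CH2:7]1` gives C9, C7, N5, C4 and C3, a five-membered ring. A double bond now joins N5 and C4, so the triple bond of the ylide is gone as drawn, and both formal charges have vanished. C3 and C7 are methylene carbons of the ring, C4 keeps its one hydrogen, and C9 carries the ketone and one hydrogen and is drawn as a stereocentre. The carbonyl group and the furan ring stand unchanged on both sides. How high is the saddle point on the way to this ring?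

Each number in a solvent rests on single points at the gas-phase geometries, in electronic energy at B3LYP-D3(BJ)/def2-SVP, and is set against the gas phase; the barrier is counted from the complex of the two partners; up to 0.5 kcal/mol counts as about the same. The calculation finds for the transition state of this step, with the ketone's carbonyl group s-cis to the reacting double bond, a barrier of 2.0 kcal/mol in the gas phase. In acetonitrile the conductor-like model lowers the barrier by 0.8 kcal/mol and SMD lowers it by 0.5 kcal/mol: the second counts as about the same as in the gas phase. In toluene the conductor-like model lowers the barrier by 0.4 kcal/mol and SMD lowers it by 0.3 kcal/mol: both count as about the same as in the gas phase. Between the two solvents in the conductor-like model the barrier differs by 0.4 kcal/mol, which counts as about the same. Charges are IAO charges. The labelled atoms are the methine carbon C4, the nitrogen N5 and the methylene carbon C7 of the ylide, with the two alkene carbons C3 and C9 of the ketone; at them C4-C3 and C7-C9 form and C3-C9 drops to a single bond, while N5-C7 stands single on both sides as drawn. Signs aside, the labelled atoms bear 0.11 e less charge at the transition state than at the reactant end of the path. Of every 100 steps computed alike whose labelled atoms bear over 0.10 e less charge, signs aside, at the transition state, acetonitrile in the conductor-like model lowers the barrier in 31, leaves it about the same in 36 and raises it in 33: this step is one of the 31 with the lower barrier; in SMD acetonitrile leaves this step's barrier about the same.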